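Which bonds have to be made and broken in `C1(C(OCc2ccccc2)=C(/[C:4](=[CH:2]/[CH2:5]n2c([nH]c(=O)c(c2)C(F)(F)F)=O)O1)OCc1ccccc1)=O.c1c2C(=O)[N:6]([O:7])C(c2ccc1)=O>>n1([CH:5]/[CH:2]=[C:4]2\OC(=O)C(OCc3ccccc3)=C2OCc2ccccc2)cc(c(=O)[nH]c1=O)C(F)(F)F.c1cc2C([N:6]([OH:7])C(c2cc1)=O)=O`? H5-O7 forms and C5-H5 breaks. This is a hydrogen atom transfer to the phthalimide N-oxyl radical.

Now the surroundings of the reacting atoms. C5 carries H5 and a second hydrogen. It is bonded to C2 and to a nitrogen of a six-membered ring, which bears two carbonyl groups and a trifluoromethyl group. C2 is double-bonded to C4, and C4 belongs to a five-membered ring that holds a ring oxygen, a carbonyl group and two benzyloxy groups. On the other partner, O7 is the radical oxygen bonded to N6, and N6 stands between the two carbonyl groups of the phthalimide oxyl. In the product as drawn, the unpaired electron stands on C5 and O7 carries the former H5.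

What has to be known? How long are the two reacting bonds at the transition state? Do N6-O7, C2-C5 and C4-C2 change in length, though each is drawn alike on both sides? How high does the barrier lie, and where does the step finish?

For scale, the calculation yields a C5-H5 distance of 1.09 Å at the reactant end of the path, and H5-O7 at 0.97 Å in the path's last minimum. The saddle point shows lengths of 1.27 Å for H5-O7 and 1.30 Å for C5-H5 at the saddle.

Next, the bond between O7 and N6. The optimised structures have N6-O7 at 1.25 Å at the reactant end, N6-O7 at 1.31 Å at the transition state and N6-O7 at 1.36 Å at the product end of the path. What of the carbon chain beside C5? Across the three structures there are C2-C5 at 1.50 Å at the path's reactant end, C2-C5 at 1.45 Å in the transition structure and C2-C5 at 1.35 Å at the product end. Its neighbour shows a C4-C2 separation of 1.32 Å at the path's reactant end, C4-C2 at 1.34 Å at the saddle and C4-C2 at 1.40 Å at the product end of the path.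

Only the energies remain open. For these, the scale is gas-phase electronic energy, from the partners' complex. OrbMol v2 (a neural network potential) supplied coordinates and energies. The potential mimics ωB97M-V/def2-TZVPD. A small network taught on like steps at the potential's target DFT level adjusted the electronic energies and left the geometries unchanged. How high is the step? The computation returns a barrier of 25.3 kcal/mol. And where does the step finish? Its balance is an energy change of -2.5 kcal/mol from the first minimum to the last, the products staying together as one complex. A single arrangement and conformer of the partners was followed, and a lower one is not ruled out. The electronic energies include no zero-point energy, while a hydrogen moves in this step.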